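`c1ccc([C:8]([CH:4]=[C:9]=[O:10])=[O:6])cc1.[CH2:5]=[O:1]>>c1ccc([C:8]2=[CH:4][C:9](=[O:10])[O:1][CH2:5][O:6]2)cc1`

`c1ccc([C:8]([CH:4]=[C:9]=[O:10])=[O:6])cc1.C[CH:5]=[O:1]>>C[C@H:5]1[O:6][C:8](c2ccccc2)=[CH:4][C:9](=[O:10])[O:1]1`

Taken from left to right as drawn, the one reaction is a [4+2] cycloaddition of an alpha-oxoketene with a carbonyl compound to a 1,3-dioxin-4-one and so is the other.

One change between the two structures: in the hydrogen member C5 carries two hydrogens, and in the methyl member one of them is a methyl group. On the left-hand side of each stand two molecules. One is the same alpha-oxoketene in both members, with O6 on the ketone carbon C8, which is joined through C4 to the ketene carbon C9, and O10 on C9. The other is the aldehyde, C5 double-bonded to O1. On the right-hand side of each stands one molecule with a six-membered ring. Going round the ring: C5, O6, C8, C4, C9, O1, back to C5. For both members the drawing has two new bonds: O6-C5 forms and C9-O1 forms. Nothing bonded on the left comes apart entirely, but three double bonds are gone: C5-O1 drops to a single bond, O6-C8 drops to a single bond, and C4-C9 drops to a single bond. C8-C4 rises to a double bond. The methyl group sits on C5 on both sides: on the aldehyde carbon at the left and on the ring carbon between O1 and O6 at the right, directly on an atom whose bonds change.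

One definition serves both members: right-hand side less left-hand side, taken between the separate, relaxed molecules of the two sides; only the medium changes; the reaction energies stay electronic and at B3LYP-D3(BJ)/def2-SVP; two reaction energies within 1.0 kcal/mol of each other are too close to call; otherwise the more negative one is named as the lower; the structures of reactants and products were optimised once, in the gas phase, and both media use them.

In the gas phase the hydrogen member shows a reaction energy of -36.9 kcal/mol, the methyl member one of -32.6 kcal/mol: a difference of 4.3 kcal/mol, and the hydrogen member lies lower.

In a conductor-like polarizable continuum model of toluene, -36.4 kcal/mol is computed as the reaction energy of the hydrogen member, -31.7 kcal/mol as that of the methyl member; the two differ by 4.7 kcal/mol, with the hydrogen member the lower.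

The difference, the methyl member's reaction energy less the hydrogen member's, is itself a reaction energy: that of a formal exchange, the methyl member's reaction run forwards and the hydrogen member's run backwards.

Putting the conductor-like model of toluene in place of the gas phase shifts the hydrogen member's reaction energy by +0.5 kcal/mol and the methyl member's by +0.9 kcal/mol; that takes the difference from +4.3 kcal/mol to +4.7 kcal/mol: a change of 0.4 kcal/mol.

For 824 pairs from 468 reactions of the class, a pair's difference changes by a median of 0.3 kcal/mol, against 0.9 kcal/mol for a reaction energy alone, both as sizes; in eight pairs out of ten the change is 0.6 kcal/mol or less; 551 pairs can be ranked in the gas phase, and in the conductor-like model of toluene the ranking is unchanged in 524, reversed in none and lost, as too close, in 27; this pair is part of that count.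

In the case of one more pair from this class, no correction is applied: the difference in the gas phase is taken over in the conductor-like model of toluene, and eight times out of ten that misses by 0.6 kcal/mol or less; the lower member stays the lower in 524 of 551 pairs that can be ranked; the 0.3 kcal/mol of a difference compares with 0.9 kcal/mol for a reaction energy on its own: at least double; whether the continuum model is right in itself, these counts do not say.

Carried over unchanged, this pair's difference would be off by 0.4 kcal/mol, within the 0.6 kcal/mol allowed; and the hydrogen member keeps the lower reaction energy from the gas phase to the conductor-like model of toluene.

How often such an estimate holds was counted on some computed cases of the class; for further cases it may hold less often.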